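As drawn, the reactant `[CH3:7][c:5]1[cH:6]nc(N)[o:1]1` is a five-membered ring that holds one oxygen and one nitrogen. O1 is bonded to C5, and C5 carries the methyl carbon C7. The neighbouring ring carbon C6 carries a hydrogen and is bonded on its other side to the ring nitrogen. The amino group sits on the remaining ring carbon, between the nitrogen and O1, and is attached to none of the labelled atoms. In the product `[CH3:7][C@H:6]1[C-:5]=[O+:1]C(N)=N1` the ring is still closed. C6 now bears both the hydrogen and the methyl group and is a stereocentre, while C5 keeps only its two ring neighbours and is drawn with a negative formal charge beside a positively charged O1. Written with labels, the step is `Nc1n[cH:6][c:5]([CH3:7])[o:1]1>>NC1=N[C@@H:6]([CH3:7])[C-:5]=[O+:1]1`. The bond C7-C6 forms and the bond C7-C5 breaks, and the three reacting atoms C5, C6 and C7 make up a three-membered ring at the transition state.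

What would one expect from these structures alone? The forecaster reasoned that the ring would give up its cyclic stabilisation and that a divalent carbon would be left at C5. It reasoned that the product should therefore lie high above the reactant, so that the transition state should stand near the product end. The forecaster pictured the methyl carbon bridging the two ring carbons and held that loss of the old bond and growth of the new one would be a single motion. It expected no intermediate and no hidden second event on the way. The forecaster argued that moving a whole methyl group toward such a product should cost a barrier of the kind that heat does not overcome.

Two conventions are needed for the walk along the path. On the energies, what follows is electronic energy at B3LYP-D3(BJ)/def2-SVP in the gas phase wherever nothing else is named, with each barrier counted from the minimum at the reactant end of the path. On the bonds, bond orders are Wiberg bond orders in the IAO basis.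

The place to look is where C7 stands between its two partners: 50% into the stretch of the path in which the bonds change, the electronic energy at B3LYP-D3(BJ)/def2-SVP in the gas phase stands at 77.9 kcal/mol above the minimum at the reactant end of the path; C7-C6 is 1.88 Å long (bond order 0.47), C7-C5 is 1.88 Å long (0.53). Where does the top of the profile lie? According to the calculation, the transition state lies at 54% of the stretch of the path in which the bonds change. On its position: the blind forecast that the transition state would be late does not hold: judged by how far the bond changes have come, the transition state is central. On the sequence of the two bond changes: the forecast that the two bonds would change together along the path is left without a verdict here.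

How high is the top? The calculation gives a barrier of 78.2 kcal/mol in electronic energy above the minimum at the reactant end of the path at B3LYP-D3(BJ)/def2-SVP in the gas phase. A single-point energy on the same geometry gives a barrier of 72.8 kcal/mol in electronic energy above the minimum at the reactant end of the path at ωB97M-V/def2-TZVP//B3LYP-D3(BJ)/def2-SVP in the gas phase. On the height: the blind forecast of 78.0 kcal/mol for the barrier in electronic energy above the minimum at the reactant end of the path at B3LYP-D3(BJ)/def2-SVP in the gas phase came out 0.2 kcal/mol too low, which counts as a hit.

What remains is the product end, where the interest lies in the distance of C7 from its former partner and in the energy that is left: 97% into the stretch of the path in which the bonds change, the electronic energy at B3LYP-D3(BJ)/def2-SVP in the gas phase stands at 62.1 kcal/mol above the minimum at the reactant end of the path; C7-C6 is 1.57 Å long (bond order 0.93), C7-C5 is 2.26 Å long (0.09). On the shape of the profile as a whole: the blind forecast that the path would run in one stage holds: the path runs in one stage.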